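I begin with the drawing: `[NH2+:8]([C@](OCC(F)(F)F)([O-:10])CNS(=O)(=O)c1ccc2c(oc(=O)[nH]2)c1)CCC.c1cc[c:3](=[O:9])[nH:5]c1>>[OH:10][C@](OCC(F)(F)F)(CNS(=O)(c1cc2c([nH]c(o2)=O)cc1)=O)[NH:8]CCC.[n:5]1[c:3]([OH:9])cccc1`

I read the substrate around its charged centres. N8 carries a positive charge and bears H8. N8 also holds a propyl chain and the central carbon. That carbon carries O10, which bears a negative charge. It also carries a trifluoroethoxy group and a methylene group. The methylene group leads to a sulfonamide nitrogen, and the sulfur sits on a benzene ring fused to a five-membered ring. Now the partner. The pyridone is a six-membered ring. In it, N5 bears H5 and sits next to C3, and C3 carries O9.

Which bonds must change? Two bonds form: O10-H5 and H8-O9. Two bonds break: N8-H8 and N5-H5. In the reactants, H5 sits on N5 and H8 sits on N8. In the products, the former H5 sits on O10 and the former H8 sits on O9.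

As drawn, the step is a proton relay through 2-pyridone that turns a zwitterionic tetrahedral adduct into the neutral form.

What should I make of that from the structures alone? One would expect O10 to be a very strong base. The trifluoroethoxy group and the nearby N8 should temper it somewhat. N8 should be a strong acid, and O9 should be a good acceptor. Neutralising the charges should release far more energy than the pyridone's change of form would cost. The forecaster reasoned that the step should be strongly downhill. It concluded that the barrier should be very small. The forecaster pictured H5 well into flight at the saddle point. It expected H5 to sit slightly nearer N5 than O10.

Now the pictures on either side. In the reactant I find an N8-H8 separation of 1.05 Å in the path's first minimum and an N5-H5 distance of 1.05 Å at the reactant end. In the product I find O10-H5 of length 0.99 Å in the path's last minimum and an H8-O9 distance of 1.00 Å at the path's product end.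

What about H5 at the saddle point? The optimised structure has N5-H5 of length 1.36 Å at the saddle point and an O10-H5 distance of 1.15 Å at the transition state.

The guess of 1.20 Å for N5-H5 is 0.16 Å shorter than the calculated value.

The guess of 1.30 Å for O10-H5 is 0.15 Å longer than the calculated value.

H8 comes next. Here I read an N8-H8 distance of 1.14 Å at the transition state and an H8-O9 distance of 1.39 Å at the saddle.

I want bond orders too. The bond orders are Wiberg's, by GFN2-xTB. Around H5 I note N5-H5 with a bond order of 0.36 in the transition state and O10-H5 with a bond order of 0.51. Around H8 I note N8-H8 with a bond order of 0.62 and H8-O9 with a bond order of 0.26. In the pyridone I add O9-C3 with a bond order of 1.33.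

How high is the climb? I need the energies now.

The origin of both geometries and energies is OrbMol v2, a neural network potential.

Gas-phase electronic energy is meant, measured from the starting minimum, except where stated; at the reactant end the molecules lie together as one complex.

I commit to the number: the computation returns a barrier of 5.4 kcal/mol. The barrier is that of one initial conformer.

The blind forecast of 3.0 kcal/mol for the barrier lies 2.4 kcal/mol under the calculated value.

Where does the step come out? I write down a -2.4 kcal/mol reaction energy from the first minimum to the last, the products lying together as one complex. At this level, from complex to complex, the step is less downhill than the forecaster expected. The potential imitates ωB97M-V in def2-TZVPD. To match DFT on similar steps, the energy of the saddle point was lowered by three tenths of a kcal/mol.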